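I start at the reactant end, where every bond stands as drawn on the left. The step as drawn is `CC[C:8]#[N+:9][CH2-:4].C/[CH:7]=[CH:2]/[N+](=O)[O-]>>CC[C:8]1=[N:9][CH2:4][C@@H:7](C)[C@@H:2]1[N+](=O)[O-]`. The step drawn here, read from left to right, is a 1,3-dipolar cycloaddition of a nitrile ylide to an alkene.

I take the left side apart. In `CC[C:8]#[N+:9][CH2-:4]`, C8 carries the ethyl group and a triple bond to N9. N9 carries the positive charge and a single bond to C4. C4 is a methylene end with the negative charge. That is one molecule settled. In `C/[CH:7]=[CH:2]/[N+](=O)[O-]`, C7 carries the methyl group, C2 carries the nitro group, and a double bond joins C7 to C2. That is the other molecule.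

Now the right side. `CC[C:8]1=[N:9][CH2:4][C@@H:7](C)[C@@H:2]1[N+](=O)[O-]` has a ring of five atoms: C8, N9, C4, C7 and C2. The ethyl group stays on C8, the methyl group on C7, the nitro group on C2. N9 carries no formal charge now, and C4 is a plain methylene inside the ring. C7 and C2 are stereocentres as drawn.

So two bonds form. C8-C2 forms: the carbon with the ethyl group meets the carbon with the nitro group. C4-C7 forms: the methylene end meets the carbon with the methyl group. C2-C7 drops to a single bond, and C8-N9 drops to a double bond. I commit to that list of changes.

Numbers come next, so I fix the terms. Energies are given in electronic energy at B3LYP-D3(BJ)/def2-SVP in the gas phase and a barrier is counted from the complex of the two partners, unless something else is named. The bond orders are of Wiberg's kind, in the IAO basis.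

I look at C8 against C2, then at C4 against C7. In the calculation, once 25% of the stretch of the path in which the bonds change lies behind, the electronic energy at B3LYP-D3(BJ)/def2-SVP in the gas phase has come to 3.5 kcal/mol above the complex of the two partners; C8-C2 measures 2.63 Å (bond order 0.09), C4-C7 measures 2.66 Å (0.16).

Where does the transition state lie? The transition state comes at 35% of the stretch of the path in which the bonds change. How high is that point? The calculation gives a barrier that comes to 3.9 kcal/mol above the complex of the two partners, in electronic energy at B3LYP-D3(BJ)/def2-SVP in the gas phase. Beside it stands a barrier that comes to 5.1 kcal/mol above the complex of the two partners, in electronic energy at ωB97M-V/def2-TZVP//B3LYP-D3(BJ)/def2-SVP in the gas phase. How far have the two forming bonds come there? At the transition state the two forming bonds stand, on average, at 18% of their change in bond order; under 40% counts as early and over 60% as late, so it is early; the per cent of the stretch measures something else, the place on the way. The path has a single stage.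

Now I return to C8 and C2, and to C4 and C7. Once 98% of the stretch of the path in which the bonds change lies behind, the electronic energy at B3LYP-D3(BJ)/def2-SVP in the gas phase has come to 47.7 kcal/mol below the complex of the two partners; C8-C2 measures 1.75 Å (bond order 0.85), C4-C7 measures 1.58 Å (0.96). At 98% of that stretch the path is not yet at its end: the energy there lies 15.0 kcal/mol above the minimum at the product end of the path. The step has a -62.7 kcal/mol reaction energy between the minima at the two ends of the path, in electronic energy at B3LYP-D3(BJ)/def2-SVP in the gas phase. For steps of this kind the more reliable ωB97M-V/def2-TZVP puts the reaction energy about 8 kcal/mol lower than B3LYP-D3(BJ)/def2-SVP does, which would make it about -71 kcal/mol for this step.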